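How far can one get with this step from the structures alone?

Let us begin with what the forecaster could see. The forecaster saw the structures and the bonds that change. Of the calculation it saw no number. Here is the step as drawn: `c1ccc2c([C@H]3[NH:4][CH:9]CS3)c(ccc2c1)O.[CH:2](=[CH2:5])C#N>>c1c(c([C@H]2[NH:4][C@@H:9](CS2)[CH2:5][CH:2]C#N)c2ccccc2c1)O`.

As drawn, the step is an attack of a carbon radical on an alkene bearing an acceptor group.

Read the drawing slowly. The substrate carries a five-membered ring of sulfur, nitrogen and three carbons, with a naphthol unit on one ring carbon. C9 is bonded to N4 and to the methylene carbon of that ring. In the acrylonitrile, C5 is the end carbon of the double bond, and C2 bears the cyano group. One new bond forms, C9-C5, and C5-C2 becomes single in the product.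

The forecaster reasoned that the lone pair on N4 would make the radical at C9 strongly nucleophilic. The forecaster pictured the acrylonitrile as electron-poor. It expected charge to flow from the ring to the alkene and to lower the barrier. The forecaster reasoned that the new bond would outweigh the lost pi bond. It judged the step clearly exothermic, and it inferred an early transition state with a long forming bond.

Two things should work the other way, in the forecaster's view. It thought that some of the radical's stabilisation would be lost on addition. The forecaster argued that the naphthol unit and the cyano group should hold the two partners together through weak contacts. Part of that binding should be lost at the transition state, and that loss should raise the barrier.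

Now we can open the calculation. Gas-phase electronic energy is meant, counted from the partners' complex. Both geometries and energies were obtained with OrbMol v2 (a neural network potential).

Take the height of the step first. The step has a barrier that comes to 3.6 kcal/mol. The blind forecast of 6.5 kcal/mol for the barrier lies 2.9 kcal/mol over the calculated value. A single conformer and arrangement of the partners was followed, and a lower one is not ruled out.

Next comes the energy balance, with a reaction energy of -20.5 kcal/mol from the first minimum to the last.

Then look at the bonds one at a time. On the alkene side the computation gives C5-C2 of length 1.33 Å at the start of the path, a C5-C2 distance of 1.36 Å in the transition structure and a C5-C2 distance of 1.49 Å at the path's product end. Inside the ring stand an N4-C9 distance of 1.38 Å in the path's first minimum, an N4-C9 distance of 1.36 Å at the saddle and an N4-C9 distance of 1.46 Å at the path's end.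

That leaves the new bond. The product has C9-C5 at 1.54 Å at the end of the path. The optimised transition state has C9-C5 measuring 2.31 Å at the transition state. The forecast of 2.35 Å for C9-C5 is 0.04 Å longer than the calculated value. The potential was built to copy ωB97M-V in def2-TZVPD. Not drawn is a hydrogen bond at the start and at the saddle point, from a hydroxyl hydrogen of the substrate to a nitrile nitrogen of the acrylonitrile.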